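A: Start with the drawing, `C=[CH:2][C@@H:4](N)[C:1](=O)[NH:6]C`. C4 is a saturated carbon that carries an amino group, a vinyl group through C2, and the amide carbon C1. C1 bears the carbonyl oxygen and is bonded to N6, and N6 carries a methyl group and a hydrogen.

B: And the products?

A: They are `N[CH:4]=[C:1]=O` and `C=[CH:2][NH:6]C`. The vinyl group leaves C4 and ends on N6. In bonds: N6-C2 forms, C4-C2 breaks, N6-C1 breaks. The reacting atoms are N6, C1, C4 and C2, and at the transition state they form a ring of four atoms.

B: What would one say from the structures alone?

A: A forecaster who saw only the structures expected a costly step. The forecaster reasoned that a four-centre migration with cleavage of a strong amide bond should be expensive. It thought that the amino group on C4 could feed electron density toward the forming ketene, and it thought that the methyl group on N6 might help the nitrogen attack C2.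

B: Its view on the sequence?

A: The forecaster argued that the amide bond should resist cleavage until the nitrogen had begun its new bond. It expected C4-C2 to lengthen before N6-C1. The forecaster pictured a transition state that would be central on the path, and it expected the motion to divide into two stages through a single saddle.

B: Then let us walk the path. Conventions, please.

A: Two of them. For the energies, energies are given in electronic energy at B3LYP-D3(BJ)/def2-SVP in the gas phase, unless something else is named, and a barrier is counted from the minimum at the reactant end of the path. For the bonds, by bond order is meant the Wiberg bond order in the IAO basis.

B: Where do the three bonds of the ring stand at the top?

A: There, 32% into the stretch of the path in which the bonds change, the electronic energy at B3LYP-D3(BJ)/def2-SVP in the gas phase stands at 87.0 kcal/mol above the minimum at the reactant end of the path; N6-C2 is 1.58 Å long (bond order 0.78), C4-C2 is 1.80 Å long (0.66), N6-C1 is 1.56 Å long (0.77).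

B: So how high is the climb?

A: The path's own answer is a barrier in electronic energy above the minimum at the reactant end of the path at B3LYP-D3(BJ)/def2-SVP in the gas phase that comes to 87.0 kcal/mol. On the same geometries a second functional yields a barrier in electronic energy above the minimum at the reactant end of the path at ωB97M-V/def2-TZVP//B3LYP-D3(BJ)/def2-SVP in the gas phase that comes to 86.2 kcal/mol.

B: And against the number put forward beforehand?

A: The blind forecast of 58.0 kcal/mol for the barrier in electronic energy above the minimum at the reactant end of the path at B3LYP-D3(BJ)/def2-SVP in the gas phase came out 29.0 kcal/mol too low.

B: What about the place of the saddle?

A: Regarding position, the blind forecast that the transition state would be central holds: judged by how far the bond changes have come, the transition state is central.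

B: Now the two bonds at nitrogen. Which of them moves first?

A: In the calculation, along the path N6-C2 changes before N6-C1.

B: And the carbon-carbon bond against the amide bond?

A: On that pair: the blind forecast that C4-C2 would change before N6-C1 along the path stays open: the calculation does not settle it.

B: Does the motion fall into separate parts?

A: As to the shape of the path, the forecast that the path would run in two stages does not hold: the path runs in one stage.

B: Last, look at the far end. How do the two fragments stand there, and what is left of the amide bond?

A: At the product end, 100% into the stretch of the path in which the bonds change, the electronic energy at B3LYP-D3(BJ)/def2-SVP in the gas phase stands at 47.2 kcal/mol above the minimum at the reactant end of the path; N6-C2 is 1.40 Å long (bond order 1.10), C4-C2 is 3.09 Å long (0.01), N6-C1 is 2.31 Å long (0.14).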